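`CC(=O)O[C@@:5](C)([CH2:4][CH:2]=[CH2:3])[CH:7]=[CH2:8]`

Notes to self on this rearrangement. One bond has to be made, C3-C8, and one has to be broken, C4-C5. Everything else is a reshuffling of the double bonds around them.

The starting material is `CC(=O)O[C@@:5](C)([CH2:4][CH:2]=[CH2:3])[CH:7]=[CH2:8]`. C5 is the quaternary carbon: it carries the acetate oxygen, a methyl group, the allyl arm that starts at C4, and the vinyl group C7-C8. Walk around the reacting atoms: C3, C2, C4, C5, C7, C8. The two ends of that chain, C3 and C8, are both terminal methylene carbons of alkenes.

In the same step C3-C8 forms and C4-C5 breaks. C2-C4 rises to a double bond while C3-C2 drops to a single bond. On the other arm, C5-C7 rises to a double bond and C7-C8 drops to a single bond. That gives `CC(=O)O/[C:5](C)=[CH:7]\[CH2:8][CH2:3][CH:2]=[CH2:4]`. The acetate oxygen now stands on an alkene carbon, C5, and the stereocentre at C5 is gone. The old allyl arm has turned end for end, so C4 is the new terminal methylene.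

At the saddle point the six reacting atoms form a ring, and its shape is a chair.

Things I want pinned down for later. How high is the barrier at the level where the geometries were found? Which side of the reaction is the more stable one? And what do the other levels give as single points, with saddle point and minima left as they were optimised?

Convention before any energy: barriers are counted from the reactant at its lowest located minimum; unless something else is named they are given in electronic energy, in the gas phase, at B3LYP-D3(BJ)/def2-SVP.

For the geometry's own level, the calculation finds a barrier in electronic energy above the reactant at its lowest located minimum at B3LYP-D3(BJ)/def2-SVP in the gas phase that comes to 32.4 kcal/mol. The balance between the two sides is a -3.7 kcal/mol reaction energy in electronic energy between the separate, relaxed molecules of the two sides at B3LYP-D3(BJ)/def2-SVP in the gas phase.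

Now the other levels by name, one family and then the next. The first single point yields a barrier in electronic energy above the reactant at its lowest located minimum at M06-2X/6-311+G(d,p)//B3LYP-D3(BJ)/def2-SVP in the gas phase that comes to 37.1 kcal/mol. As for the shift, in electronic energy in the gas phase, the change from B3LYP-D3(BJ)/def2-SVP to M06-2X/6-311+G(d,p)//B3LYP-D3(BJ)/def2-SVP raises the barrier, counted from the reactant at its lowest located minimum, by 4.7 kcal/mol. Its reaction energy is a -1.7 kcal/mol reaction energy in electronic energy between the separate, relaxed molecules of the two sides at M06-2X/6-311+G(d,p)//B3LYP-D3(BJ)/def2-SVP in the gas phase.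

Same family, other basis set: here I get a barrier in electronic energy above the reactant at its lowest located minimum at M06-2X/def2-TZVP//B3LYP-D3(BJ)/def2-SVP in the gas phase that comes to 37.2 kcal/mol. Against the geometry's own level, in electronic energy in the gas phase, the change from B3LYP-D3(BJ)/def2-SVP to M06-2X/def2-TZVP//B3LYP-D3(BJ)/def2-SVP raises the barrier, counted from the reactant at its lowest located minimum, by 4.8 kcal/mol. The two sides are separated by a -2.3 kcal/mol reaction energy in electronic energy between the separate, relaxed molecules of the two sides at M06-2X/def2-TZVP//B3LYP-D3(BJ)/def2-SVP in the gas phase.

Next family, starting with the basis set of the geometry. Computed there is a barrier in electronic energy above the reactant at its lowest located minimum at ωB97X-D/def2-SVP//B3LYP-D3(BJ)/def2-SVP in the gas phase that comes to 39.0 kcal/mol. In electronic energy in the gas phase, the change from B3LYP-D3(BJ)/def2-SVP to ωB97X-D/def2-SVP//B3LYP-D3(BJ)/def2-SVP raises the barrier, counted from the reactant at its lowest located minimum, by 6.7 kcal/mol. It comes with a -3.7 kcal/mol reaction energy in electronic energy between the separate, relaxed molecules of the two sides at ωB97X-D/def2-SVP//B3LYP-D3(BJ)/def2-SVP in the gas phase.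

The remaining level has a barrier in electronic energy above the reactant at its lowest located minimum at ωB97X-D/6-311+G(d,p)//B3LYP-D3(BJ)/def2-SVP in the gas phase that comes to 39.2 kcal/mol. It pairs that with a -3.0 kcal/mol reaction energy in electronic energy between the separate, relaxed molecules of the two sides at ωB97X-D/6-311+G(d,p)//B3LYP-D3(BJ)/def2-SVP in the gas phase. For the shift, in electronic energy in the gas phase, the change from B3LYP-D3(BJ)/def2-SVP to ωB97X-D/6-311+G(d,p)//B3LYP-D3(BJ)/def2-SVP raises the barrier, counted from the reactant at its lowest located minimum, by 6.8 kcal/mol.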